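How high is the barrier for this step, `c1cc[c:3]([O:1]/[CH:6]=[N:5]/C2CCC2)cc1>>c1cc[c:3]([N:5](C2CCC2)[CH:6]=[O:1])cc1`, and what does its transition state look like?

Let us go slowly, and start with a forecaster who could see the structures, the bonds that change, the level and the medium; it could see no number of the calculation. We can read the same drawing. In the reactant, C3 of the phenyl ring is bonded to O1, O1 is bonded to C6, and C6 is double-bonded to N5, which carries the cyclobutyl group. C3-N5 forms and C3-O1 breaks, so the phenyl ring moves from oxygen to nitrogen. O1-C6 rises to a double bond and C6-N5 drops to a single bond. In the product, N5 bears the phenyl ring, the cyclobutyl group and C6.

As drawn, from left to right, this step is a Chapman rearrangement.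

The forecaster pictured N5 attacking C3 with C3 partly bonded to both O1 and N5 at the crossing. It expected poor stabilisation of the negative charge on the ring, since the ring carried no electron-withdrawing substituent. It reasoned that the neutral imine nitrogen would be only weakly basic. The geometry should also force poor overlap between the nitrogen lone pair and the antibonding orbital of the breaking bond. The forecaster concluded that these features would all push the barrier up.

For the transition state, the forecaster assumed the geometry would hold C3 roughly equidistant from N5 and O1. It reasoned that bond making and bond breaking would be comparably advanced. It expected the forming bond to be somewhat longer than the breaking one, since nitrogen was larger and its bond only partly made. The forecaster judged the transition state central.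

Now we leave the forecast and turn to the calculation. The level is ωB97M-V/def2-TZVP//B3LYP-D3(BJ)/def2-SVP in the gas phase and the energies are given in electronic energy, unless something else is named; a barrier is counted from the reactant at its lowest located minimum. The path runs in one stage. Across the whole step the calculation finds a reaction energy of -19.4 kcal/mol in electronic energy between the separate, relaxed molecules of the two sides at ωB97M-V/def2-TZVP//B3LYP-D3(BJ)/def2-SVP in the gas phase.

A word on the surroundings comes next: going from the gas phase to the SMD (solvation model based on density) continuum model of toluene at B3LYP-D3(BJ)/def2-SVP, in electronic energy, lowers the barrier, counted from the reactant at its lowest located minimum, by 1.4 kcal/mol, and going from the gas phase to the SMD (solvation model based on density) continuum model of acetonitrile at B3LYP-D3(BJ)/def2-SVP, in electronic energy, lowers the barrier, counted from the reactant at its lowest located minimum, by 2.8 kcal/mol.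

Now the climb itself. The barrier in electronic energy above the reactant at its lowest located minimum in the gas phase, always with the saddle point and the minima on both sides as optimised at B3LYP-D3(BJ)/def2-SVP, comes to 44.9 kcal/mol at B3LYP-D3(BJ)/def2-SVP, 47.9 kcal/mol at M06-2X/def2-TZVP, 44.5 kcal/mol at PBE0-D3(BJ)/def2-SVP, 42.8 kcal/mol at PBE0-D3(BJ)/def2-TZVP and 44.5 kcal/mol at ωB97M-V/def2-TZVP. The blind forecast of 40.0 kcal/mol for the barrier in electronic energy above the reactant at its lowest located minimum at ωB97M-V/def2-TZVP//B3LYP-D3(BJ)/def2-SVP in the gas phase was 4.5 kcal/mol too low.

We can now look at the two bonds around C3. On the nitrogen side the optimised structures show C3-N5 measuring 1.43 Å at the product end of the path and C3-N5 measuring 1.90 Å at the transition state. The forecast of 2.05 Å for C3-N5 was 0.15 Å too long, which counts as a hit.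

The oxygen side goes from C3-O1 measuring 1.38 Å at the reactant end of the path to C3-O1 measuring 1.78 Å at the transition state. The forecast of 1.95 Å for C3-O1 was 0.17 Å too long.

Lengths are one measure, and electron counts give another. The bond orders are of Wiberg's kind, in the IAO basis and the charges are IAO charges, at B3LYP-D3(BJ)/def2-SVP. The calculation has C3-N5 with a bond order of 0.48 at the transition state and C3-O1 with a bond order of 0.52. Between O1 and N5 the same structure has O1-C6 with a bond order of 1.32 and C6-N5 with a bond order of 1.59.

Look at the heteroatoms as well. The oxygen end has O1 with a charge of -0.29 e at the reactant end of the path and O1 with a charge of -0.39 e at the transition state. The nitrogen end has N5 with a charge of -0.33 e at the reactant end of the path and N5 with a charge of -0.24 e at the transition state.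

That leaves your second question: how far along the path does the transition state stand? C3-N5 has covered 49% of the way to its product bond order, and C3-O1 has covered 48% of the way to its product bond order. The two forming and breaking bonds have made 48% of their change in bond order on average. The blind forecast that the transition state would be central holds: this is a central transition state.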